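Look at the two substrates as drawn. In `[CH2:3]=[CH:4][O:8][C@@H:6](F)[CH:9]=[CH2:7]` and `[CH2:3]=[CH:4][O:8][C@@H:6]([CH:9]=[CH2:7])O[Si](C)(C)C`, O8 carries a vinyl group, C4 and C3, and O8 is also bound to C6, which in turn carries the alkene C9-C7. The one change sits on C6: the fluoro member has a fluorine there, and the trimethylsiloxy member has a trimethylsiloxy group on that same carbon. The group is therefore right on a reacting atom, the carbon that loses O8. Reading across the arrow, C3-C7 forms, O8-C6 breaks, C4-O8 and C6-C9 each rise to a double bond, and C3-C4 and C9-C7 each drop to a single bond. The open chains `O=CCC/C=C\F` and `C[Si](C)(C)O/C=C\CCC=O` come out, each with an aldehyde at one end.

The forecaster pictured C6 as an electron-poor, partly cationic centre at the transition state. It reasoned that the oxygen of the trimethylsiloxy group would push electron density into C6 as the carbon-oxygen bond stretched. The forecaster argued that fluorine would donate only weakly and would pull density away from C6. It also reasoned that fluorine beside O8 would stabilise the reactant, and that this stabilisation would be given up as the bond broke. The forecaster expected the trimethylsiloxy member to have the lower barrier by a clear margin.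

For the energies, energies are given in electronic energy at ωB97M-V/def2-TZVP//B3LYP-D3(BJ)/def2-SVP in the gas phase, unless something else is named, and a barrier is counted from the reactant at its lowest located minimum. On the order of the two members, the blind forecast that the trimethylsiloxy member would have the lower barrier holds: the barrier in electronic energy above the reactant at its lowest located minimum at ωB97M-V/def2-TZVP//B3LYP-D3(BJ)/def2-SVP in the gas phase for the fluoro member, 35.3 kcal/mol, is higher than that for the trimethylsiloxy member, 30.4 kcal/mol. The blind forecast of 4.0 kcal/mol for the gap by which the trimethylsiloxy member would lie below the other, both barriers taken in electronic energy above the reactant at its lowest located minimum at ωB97M-V/def2-TZVP//B3LYP-D3(BJ)/def2-SVP in the gas phase, came out 0.9 kcal/mol too small, which counts as a hit. In the calculation, the barrier in electronic energy above the reactant at its lowest located minimum at ωB97M-V/def2-TZVP//B3LYP-D3(BJ)/def2-SVP in the gas phase of the fluoro member lies 4.9 kcal/mol above that of the trimethylsiloxy member. Beside these stands a second pair of numbers, where the barrier in electronic energy above the reactant at its lowest located minimum at B3LYP-D3(BJ)/def2-SVP in the gas phase for the trimethylsiloxy member, 23.4 kcal/mol, is lower than that for the fluoro member, 29.8 kcal/mol.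

Now the transition states. For these, by bond order is meant the Wiberg bond order in the IAO basis, by charge the IAO charge, at B3LYP-D3(BJ)/def2-SVP. The calculation has the reacting atoms of the fluoro member in a chair-shaped ring of six atoms, and those of the trimethylsiloxy member in a chair-shaped ring of six atoms. The transition state is central in both members.

The group was changed on C6. The bond to ask about next is O8-C6, the one that breaks at that carbon. O8-C6 at the transition state of the trimethylsiloxy member, 2.01 Å, is longer than that bond at the transition state of the fluoro member, 1.90 Å. At the other end of the ring lies the new bond, C3-C7. C3-C7 at the transition state of the trimethylsiloxy member, 2.51 Å, is longer than that bond at the transition state of the fluoro member, 2.32 Å. Each member's two bonds can also be set against each other. O8-C6 is further along than C3-C7 at the transition state of the fluoro member, and at the transition state of the trimethylsiloxy member, C3-C7 is less advanced than O8-C6.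

The charges start on the carbon that carries the group. The charge on C6 at the transition state of the fluoro member, 0.28 e, is more positive than that at the transition state of the trimethylsiloxy member, 0.21 e. On the oxygen departing from it, the charge on O8 at the transition state of the fluoro member, -0.43 e, is more positive than that at the transition state of the trimethylsiloxy member, -0.48 e. At the two ends of the forming bond, the charge on C3 at the transition state of the fluoro member, -0.31 e, is more positive than that at the transition state of the trimethylsiloxy member, -0.34 e, and the charge on C7 at the transition state of the trimethylsiloxy member, -0.22 e, and that at the transition state of the fluoro member, -0.22 e, are about the same.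

At the end of the step, the reaction energy in electronic energy between the separate, relaxed molecules of the two sides at ωB97M-V/def2-TZVP//B3LYP-D3(BJ)/def2-SVP in the gas phase for the fluoro member, -13.6 kcal/mol, is higher than that for the trimethylsiloxy member, -15.4 kcal/mol.

How does the barrier go with the O8-C6 distance at the transition state?

In this pair the lower barrier in electronic energy above the reactant at its lowest located minimum at ωB97M-V/def2-TZVP//B3LYP-D3(BJ)/def2-SVP in the gas phase goes with the longer O8-C6 distance at the transition state.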